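`Cl[C:8]1=[CH:3][CH:9]=[CH:5]C1.N#C[C:6]#[C:4]C#N`

Today we change one thing alone: the group on C8. Five groups are tried there: chloro, cyano, ethyl, methyl and methoxy. What stays the same across the series? Take the chloro member as your drawing: `Cl[C:8]1=[CH:3][CH:9]=[CH:5]C1.N#C[C:6]#[C:4]C#N>>N#C[C:6]1=[C:4](C#N)[C@@H:5]2C[C@@:8]1(Cl)[CH:3]=[CH:9]2`. You have the five-membered ring `Cl[C:8]1=[CH:3][CH:9]=[CH:5]C1`, with double bonds C8-C3 and C9-C5, and a methylene that joins C5 to C8. Its partner is `N#C[C:6]#[C:4]C#N`, a straight chain with a triple bond between C6 and C4 and a cyano group on each of those two carbons.

Now follow the bonds. C8-C6 forms and C5-C4 forms, and the reacting atoms C8, C3, C9, C5, C4 and C6 make a ring of six at the transition state. C3-C9 rises to a double bond, while C8-C3 and C9-C5 each drop to a single bond. C6-C4 goes from triple to double. The product is a bicycle with that methylene as its one-carbon bridge.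

Where does the varied group sit? Right on C8, one of the two carbons that take a new bond. C5, the other such carbon, carries a hydrogen in every member. Now sort the members by the atom that touches C8. In `CC1=CC=CC1`, `CCC1=CC=CC1` and `N#CC1=CC=CC1` that atom is a carbon: in the methyl and ethyl members it has single bonds alone, in the cyano member a triple bond to nitrogen. In `COC1=CC=CC1` it is an oxygen, and in `ClC1=CC=CC1` a chlorine.

How high is the climb for each group, and what else changes from member to member? A word on terms: the level is ωB97M-V/def2-TZVP//B3LYP-D3(BJ)/def2-SVP in the gas phase and the energies are given in electronic energy, unless something else is named; a barrier is counted from the separated molecules. The calculation lines up the five groups in rising order of the barrier in electronic energy above the separated molecules at ωB97M-V/def2-TZVP//B3LYP-D3(BJ)/def2-SVP in the gas phase: the methoxy member, 7.2 kcal/mol; the methyl member, 8.3 kcal/mol, and the ethyl member, 8.4 kcal/mol, about the same; the chloro member, 11.7 kcal/mol; the cyano member, 16.1 kcal/mol. The series spans a range of 8.9 kcal/mol between the lowest and the highest value of the barrier in electronic energy above the separated molecules at ωB97M-V/def2-TZVP//B3LYP-D3(BJ)/def2-SVP in the gas phase in the series.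

Which quantity do you try next? Take the reaction energy. The same five groups stand in rising order of the reaction energy in electronic energy between the separate, relaxed molecules of the two sides at ωB97M-V/def2-TZVP//B3LYP-D3(BJ)/def2-SVP in the gas phase: the ethyl member, -46.0 kcal/mol, and the methyl member, -45.6 kcal/mol, about the same; the chloro member, -42.8 kcal/mol; the methoxy member, -41.7 kcal/mol; the cyano member, -36.9 kcal/mol. Does the reaction energy go along with the barrier here?

Among the five members, in six of the nine pairs that differ in both, the lower barrier in electronic energy above the separated molecules at ωB97M-V/def2-TZVP//B3LYP-D3(BJ)/def2-SVP in the gas phase goes with the lower reaction energy between the separate, relaxed molecules of the two sides, in the other three with the higher: the two do not go one way together.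

Now the distances at the saddle point. Take C8-C6 in each optimised structure: in rising order of the length of C8-C6 at the transition state: the cyano member, 2.38 Å, and the ethyl member, 2.38 Å, and the chloro member, 2.39 Å, and the methyl member, 2.39 Å, about the same; the methoxy member, 2.60 Å. The other new bond, C5-C4, needs its own look. In the optimised structures you find C5-C4 measuring 2.02 Å at the transition state of the methoxy member, C5-C4 measuring 2.12 Å at the transition state of the cyano member and C5-C4 measuring 2.14 Å at the transition state of the chloro member. The two remaining groups give C5-C4 measuring 2.17 Å at the transition state of the methyl member and C5-C4 measuring 2.19 Å at the transition state of the ethyl member. And the C5-C4 distance at the transition state: does it go along with the barrier?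

Among the five members, in four of the seven pairs that differ in both, the lower barrier in electronic energy above the separated molecules at ωB97M-V/def2-TZVP//B3LYP-D3(BJ)/def2-SVP in the gas phase goes with the shorter C5-C4 distance at the transition state, in the other three with the longer: the two do not go one way together; in two further pairs the barrier differs though that distance does not.

Next come the bond orders: by bond order is meant the Wiberg bond order in the IAO basis, at B3LYP-D3(BJ)/def2-SVP. How evenly do the two new bonds change in each group? In rising order of the synchronicity at the transition state: the methoxy member, 0.52; the chloro member, 0.81, and the cyano member, 0.81, and the methyl member, 0.84, and the ethyl member, 0.86, about the same. What about the methoxy member on its own? C8-C6 at the transition state of the methoxy member, 2.60 Å, is longer than C5-C4, 2.02 Å, and at the transition state of the methoxy member, C8-C6 is less advanced than C5-C4. And where on the path do these saddle points stand? The transition state is early in all five members.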